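`C[C:9](=[O:5])[C@H:3](c1ccccn1)[SiH:1](C)C>>C/[C:9]([O:5][SiH:1](C)C)=[CH:3]\c1ccccn1`

`C[C:9](=[O:5])[C@H:3](c1cccnc1)[SiH:1](C)C>>C/[C:9]([O:5][SiH:1](C)C)=[CH:3]\c1cccnc1`

One class holds both reactions shown: taken from left to right as drawn, either one is a 1,3-shift of a silyl group from carbon to oxygen.

The single change between the two structures is the place of the ring nitrogen: in the 2-pyridyl member it is bonded directly to the ring carbon attached to C3, and in the 3-pyridyl member one ring carbon stands between the two. On the left-hand side of each reaction is a methyl ketone: C9 carries a methyl group and a double bond to O5, and its neighbour C3 carries one hydrogen, the pyridyl ring and a dimethylsilyl group, attached through Si1. The right-hand side is a silyl enol ether. Its new bond is Si1-O5, and Si1-C3 is lost. C3-C9 rises to a double bond, and C9-O5 drops to a single bond. The changed group stands directly on C3, an atom whose bonds change. On the left-hand side, C3 holds the ring and the silicon. On the right-hand side, C3 is one end of the carbon-carbon double bond and holds the ring there. The ring nitrogen is two bonds from C3 in the 2-pyridyl member and three bonds from C3 in the 3-pyridyl member.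

Reaction energies are ranked with their signs, the more negative being the lower, and not ranked at 1.0 kcal/mol or less apart; the structures of reactants and products were optimised once, in the gas phase, and both media use them; the level B3LYP-D3(BJ)/def2-SVP and electronic energy are common to the four reaction energies; both reaction energies are defined alike: the difference between the reactant and the product, each at its lowest located minimum, with the left-hand side subtracted.

In the gas phase, -9.7 kcal/mol is computed as the reaction energy of the 2-pyridyl member, -7.4 kcal/mol as that of the 3-pyridyl member: a difference of 2.3 kcal/mol, and the 2-pyridyl member lies lower.

In a conductor-like polarizable continuum model of acetonitrile the 2-pyridyl member shows a reaction energy of -8.5 kcal/mol, the 3-pyridyl member one of -6.1 kcal/mol: the 2-pyridyl member is lower in reaction energy by 2.4 kcal/mol.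

The difference, the 3-pyridyl member's reaction energy less the 2-pyridyl member's, is what a formal exchange would cost or give: the 3-pyridyl member's reaction forwards together with the 2-pyridyl member's backwards.

Putting the conductor-like model of acetonitrile in place of the gas phase shifts the 2-pyridyl member's reaction energy by +1.2 kcal/mol and the 3-pyridyl member's by +1.3 kcal/mol; the difference reads +2.3 kcal/mol in the gas phase and +2.4 kcal/mol in the conductor-like model of acetonitrile and so changes by 0.1 kcal/mol.

The count for this class covers 196 pairs built from 185 reactions: a reaction energy shifts by 1.9 kcal/mol in the median, a difference by 0.4 kcal/mol (sizes only); eight in ten differences change by 0.7 kcal/mol at most; a lower member can be named in the gas phase in 145 pairs: in the conductor-like model of acetonitrile the same member is lower in 135, the other in none, and the call is too close in 10; this pair was itself counted.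

In the case of one more pair from this class, carry the difference in the gas phase over unchanged; eight times out of ten the difference in the conductor-like model of acetonitrile lies within 0.7 kcal/mol of that; the lower member stays the lower in 135 of 145 pairs that can be ranked; for a single reaction energy the median shift is 1.9 kcal/mol, two times the difference's 0.4 kcal/mol or more; agreement between the two settings is counted; the accuracy of the continuum model is a separate matter.

This pair's own difference changes by 0.1 kcal/mol between the two settings, within the rule's 0.7 kcal/mol; in the gas phase as in the conductor-like model of acetonitrile, the lower reaction energy belongs to the 2-pyridyl member.

How often such an estimate holds was counted on some computed cases of the class; for further cases it may hold less often.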